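Drawn with labels, the step is `CC(C)O/[C:7](=[CH:1]/[CH-:10][N+:3](C)=[CH2:5])[CH3:9]>>CC(C)O[C:7](/[CH:1]=[CH:10]\[N:3](C)[CH3:5])=[CH2:9]`. On the left, C7 carries an isopropoxy group and a methyl group, C9, and one hydrogen of that methyl group is called H9 here. C7 is doubly bonded to C1, and C1 is joined to C10, which has a formal negative charge. Next to C10 stands the nitrogen N3, with a formal positive charge, a methyl group of its own and a double bond to the methylene carbon C5.

Where does H9 go, and which bonds must change? H9 starts on C9 and ends on C5, and the chain between these two carbons runs through C7, C1, C10 and N3. H9-C5 forms and H9-C9 breaks. C9-C7 rises to a double bond, C7-C1 drops to a single bond, C1-C10 rises to a double bond, and N3-C5 drops to a single bond. On the right, C5 is a methyl group on N3, C9 is a methylene end on C7, and the formal charges are gone. The step drawn here, read from left to right, is a [1,6] shift of hydrogen from a methyl group, cis to the dipole on the far carbon of the vinyl group, to the methylene end of a vinyl azomethine ylide, giving an N-methyl-1-aminodiene.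

On which structures do the energies rest? The saddle point and the minima on both sides were optimised at B3LYP-D3(BJ)/def2-SVP, and every other level named below is a single point on those geometries. Here the level is B3LYP-D3(BJ)/def2-SVP in the gas phase, energies are told in electronic energy and a barrier is measured from the minimum at the reactant end of the path, save where something else is named.

What, then, does each change of level do to the barrier of this step? The dispersion term comes up for this question ahead of any other change. At B3LYP-D3(BJ)/def2-SVP, in electronic energy, the D3(BJ) dispersion term moves the barrier, counted from the minimum at the reactant end of the path, by 0.3 kcal/mol: the two values count as about the same.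

Next is a change of basis set alone. In electronic energy in the gas phase, the change from B3LYP-D3(BJ)/def2-SVP to B3LYP-D3(BJ)/def2-TZVP//B3LYP-D3(BJ)/def2-SVP raises the barrier, counted from the minimum at the reactant end of the path, by 2.1 kcal/mol.

Then comes a change of both functional and basis set. In electronic energy in the gas phase, the change from B3LYP-D3(BJ)/def2-SVP to M06-2X/6-31G(d)//B3LYP-D3(BJ)/def2-SVP moves the barrier, counted from the minimum at the reactant end of the path, by 1.0 kcal/mol: the two values count as about the same.

One change of functional on the same basis set remains. In electronic energy in the gas phase, the change from B3LYP-D3(BJ)/def2-SVP to ωB97X-D/def2-SVP//B3LYP-D3(BJ)/def2-SVP moves the barrier, counted from the minimum at the reactant end of the path, by 0.2 kcal/mol: the two values count as about the same.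

How high is the barrier itself at each of these levels? Level after level on the same structures (the saddle point and the minima on both sides, from B3LYP-D3(BJ)/def2-SVP), the barrier in electronic energy above the minimum at the reactant end of the path in the gas phase reads 4.0 kcal/mol at B3LYP-D3(BJ)/def2-SVP, 4.3 kcal/mol at B3LYP/def2-SVP, 6.1 kcal/mol at B3LYP-D3(BJ)/def2-TZVP, 5.0 kcal/mol at M06-2X/6-31G(d) and 4.2 kcal/mol at ωB97X-D/def2-SVP.

And what separates the two ends of the path? For the step as drawn, the calculation gives a reaction energy that comes to -21.8 kcal/mol between the minima at the two ends of the path, in electronic energy at B3LYP-D3(BJ)/def2-SVP in the gas phase. Beside it stands a reaction energy that comes to -21.5 kcal/mol between the minima at the two ends of the path, in electronic energy at B3LYP/def2-SVP//B3LYP-D3(BJ)/def2-SVP in the gas phase. Next comes a reaction energy that comes to -21.2 kcal/mol between the minima at the two ends of the path, in electronic energy at B3LYP-D3(BJ)/def2-TZVP//B3LYP-D3(BJ)/def2-SVP in the gas phase. Then there is a reaction energy that comes to -25.6 kcal/mol between the minima at the two ends of the path, in electronic energy at M06-2X/6-31G(d)//B3LYP-D3(BJ)/def2-SVP in the gas phase. The series closes with a reaction energy that comes to -25.0 kcal/mol between the minima at the two ends of the path, in electronic energy at ωB97X-D/def2-SVP//B3LYP-D3(BJ)/def2-SVP in the gas phase.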